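What barrier does the calculation give for the ring fragmentation `O=[c:6]1[o:2][c:3](-c2ccc(C3CCC3)cc2)[n:1][s:9]1>>O=[C:6]=[O:2].c1cc([C:3]#[N+:1][S-:9])ccc1C1CCC1`?

Two bonds have to break, C3-O2 and S9-C6, and no bond forms between atoms that are apart in the reactant. C3-N1 rises to a triple bond and C6-O2 rises to a double bond. The reactant `O=[c:6]1[o:2][c:3](-c2ccc(C3CCC3)cc2)[n:1][s:9]1` is a five-membered ring, closed in the sequence C6, O2, C3, N1, S9 and back to C6, and it bears no formal charge. C6 carries the carbonyl oxygen outside the ring and is bonded to O2 and S9. C3 stands between O2 and N1 and bears the aryl group, a six-membered carbon ring with a cyclobutyl group para to C3. N1 is bonded to S9, so the sulfur bridges N1 and C6.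

The two bonds that break flank the pair of atoms C6 and O2, so the ring atoms divide into that pair and the chain C3, N1, S9. The pair, with the carbonyl oxygen still on C6, is carbon dioxide, `O=[C:6]=[O:2]`: C6 ends with two double bonds to oxygen and no bond to sulfur. The chain is the nitrile sulfide `c1cc([C:3]#[N+:1][S-:9])ccc1C1CCC1`: C3 bears the aryl group and a triple bond to N1, N1 bears a formal positive charge, and S9, bonded to N1 alone, bears a formal negative charge. The two formal charges balance, so the products are neutral overall, as the reactant is. The aryl ring and the cyclobutyl ring keep all their bonds as drawn, so the change is confined to the five ring atoms. The next question is the energy needed to reach the saddle point between reactant and products.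

Energies are electronic, at B3LYP-D3(BJ)/def2-SVP; the barrier is counted from the minimum at the reactant end of the path; each number in a solvent rests on single points at the gas-phase geometries and is set against the gas phase; 0.5 kcal/mol or less counts as about the same. The calculation gives this cleavage a barrier of 33.5 kcal/mol in the gas phase. With the conductor-like model, acetonitrile lowers the barrier by 1.4 kcal/mol; toluene lowers it by 0.7 kcal/mol. With SMD, acetonitrile lowers the barrier by 1.7 kcal/mol; toluene lowers it by 1.0 kcal/mol. For each solvent the two continuum models, the conductor-like one and SMD, give barriers within 0.5 kcal/mol of each other. Charges are IAO charges. The labelled atoms are C6, O2, C3, N1 and S9, the atoms of the ring as drawn; at them C3-O2 and S9-C6 break, C3-N1 rises to a triple bond and C6-O2 rises to a double bond. Signs aside, the labelled atoms bear 0.19 e less charge at the transition state than at the reactant end of the path. In every 100 steps computed alike whose labelled atoms bear over 0.10 e less charge, signs aside, at the transition state, acetonitrile in the conductor-like model lowers the barrier in 31, raises it in 34 and leaves it about the same in 35: this step belongs to the 31 with the lower barrier; in SMD acetonitrile lowers this step's barrier. This step's gas-phase barrier is better taken from ωB97M-V/def2-TZVP, which on the same geometries gives 41.0 kcal/mol.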